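Let us read the groups at the reacting atoms straight from the drawing: `CC(=O)OC[C:9](=[O:6])[Si:5](C)(C)C>>CC(=O)OC[C:9][O:6][Si:5](C)(C)C`. The step drawn here, read from left to right, is a 1,2-shift of silicon from carbon to oxygen in an acylsilane.

What sits on C9 in the reactant? You find three partners: O6 through a double bond, Si5 through a single bond, and a methylene carbon. That methylene carbon carries the oxygen of an acetate ester, and the acetoxy group therefore stands one carbon away from C9. And Si5? It carries three methyl groups, and C9 is its fourth partner: this is a trimethylsilyl group on a carbonyl carbon. In the reactant, O6 has C9 as its one partner.

Which bonds change? You can name them from the two drawings. Si5-O6 forms, and Si5-C9 breaks. C9-O6 drops to a single bond. Silicon passes from C9 to O6. What do you see in the product? O6 stands between C9 and Si5. C9 has two bonds in the drawing, one to O6 and one to the methylene carbon, and it carries no hydrogen: the product is a siloxycarbene, with the carbene centre at C9.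

Nothing was optimised in a solvent model: the gas-phase geometries are kept, and the energy in such a model is computed on them as they are; barriers are heights above the reactant at its lowest located minimum; all barriers rest on electronic energies from B3LYP-D3(BJ)/def2-SVP. From the gas phase to a conductor-like polarizable continuum model of acetonitrile this step's barrier goes from 37.4 kcal/mol to 39.3 kcal/mol: the change of medium shifts the barrier by +1.9 kcal/mol. With 105 steps of this class counted, the same change of medium shifts the barrier by +1.0 kcal/mol in the median, and by +0.2 kcal/mol to +1.7 kcal/mol in eight of ten; this step belongs to those counted and lies above that span. Should a further step of the class come up, the barrier in the gas phase plus 1.0 kcal/mol serves as the estimate of the one in the conductor-like model of acetonitrile, in most cases within 0.8 kcal/mol (so far does the span reach from its median); that margin is on the change of medium alone; more than half of the median shift is margin here (0.8 kcal/mol of 1.0 kcal/mol): the direction carries to a further step, the size much less so. On the present step 37.4 kcal/mol plus 1.0 kcal/mol comes out at 38.4 kcal/mol; in the conductor-like model of acetonitrile the calculation finds 39.3 kcal/mol, so that 0.9 kcal/mol lies between the two, outside the margin; the barrier in the gas phase, left as it is, lies 1.9 kcal/mol from the value computed in the conductor-like model of acetonitrile.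

How often such an estimate holds was counted on some computed cases of the class; for further cases it may hold less often.

With the geometries unchanged, a better level, ωB97M-V/def2-TZVP, gives this step a gas-phase barrier of 30.4 kcal/mol.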